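Which groups sit on the reacting atoms, as drawn in `c1coc([C:8](=[O:6])[SiH3:2])n1>>c1coc([C:8][O:6][SiH3:2])n1`?

The step drawn here, read from left to right, is a 1,2-shift of silicon from carbon to oxygen in an acylsilane.

What is the molecule on the left? It is the acylsilane, in which C8 carries three partners: the carbonyl oxygen O6, the silyl group at Si2, and a carbon of an oxazole ring. That ring carbon stands between the ring oxygen and the ring nitrogen. The ring has five members. O6 has C8 as its sole neighbour, and Si2 bears three hydrogens.

What is the molecule on the right? It is a carbene: C8 has two neighbours, O6 and the ring carbon, and bears no hydrogen. O6 stands between C8 and Si2.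

Which bonds differ between the two sides? Si2-O6 is a new bond on the product side. Si2-C8 is lost. C8-O6 drops to a single bond.

The energies are electronic, in the gas phase; a reaction energy is the difference between the reactant and the product, each at its lowest located minimum; both levels are run on one set of geometries, from B3LYP-D3(BJ)/def2-SVP.

At B3LYP-D3(BJ)/def2-SVP this step's reaction energy is 34.6 kcal/mol; at B3LYP-D3(BJ)/def2-TZVP it is 30.7 kcal/mol: a shift of -3.9 kcal/mol.

Over 105 counted steps of this class, the median shift is -3.7 kcal/mol and eight of ten fall between -4.2 kcal/mol and -3.3 kcal/mol; this step, one of those counted, lies inside that span.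

As to a further step of the class, the class's rule gives that step's reaction energy at B3LYP-D3(BJ)/def2-TZVP as the one at B3LYP-D3(BJ)/def2-SVP less 3.7 kcal/mol, allowing 0.5 kcal/mol (how far that span reaches from its median); what the margin covers is the shift's spread among the counted steps, not the error of either level.

This step by the rule: 34.6 kcal/mol less 3.7 kcal/mol comes to 30.9 kcal/mol, against 30.7 kcal/mol at B3LYP-D3(BJ)/def2-TZVP, 0.2 kcal/mol away, inside the margin.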